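Which groups sit on the reacting atoms? The reaction as drawn is `CC(C)(C)/[CH:3]=[O+:2]/[BH-:8](C)C>>CC(C)(C)[CH2:3][O:2][B:8](C)C`. On the left, C3 bears a tert-butyl group and one hydrogen atom, and a double bond joins it to O2. O2 carries a positive formal charge and is also bonded to B8. B8 carries a negative formal charge and has four substituents: O2, H8 and two methyl groups.

The step drawn here, read from left to right, is a hydride shift from boron to carbon in the Lewis adduct of a borane and a carbonyl compound.

Which atoms does the shift connect? C3 and B8 are both bonded to O2, and no bond joins them directly, so O2 lies between the two ends of the move. H8 stands on B8 on the left of the arrow and on C3 on the right. The shifting atom therefore passes between two atoms that share one neighbour.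

Which bonds change? H8-C3 is the new bond. B8-H8 breaks. C3-O2 drops to a single bond. B8-O2 is drawn as a single bond on both sides of the arrow, and the drawing shows no change in it. One bond thus forms and one breaks, and the skeleton of carbon, oxygen and boron atoms stays connected in the same sequence.

What stands on these atoms in the product? C3 carries two hydrogen atoms, the former H8 being one of them, along with the tert-butyl group and O2. O2 has two single bonds, one to C3 and one to B8, and it carries no formal charge. B8 has three substituents, O2 and the two methyl groups, and it carries no formal charge either.

What stays as drawn? The tert-butyl group remains on C3, with its central carbon bonded to three methyl groups. The two methyl groups remain on B8. The reactant has two opposite formal charges on neighbouring atoms, the product has none, and each side of the arrow is one neutral molecule.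

Energies are electronic, at B3LYP-D3(BJ)/def2-SVP in the gas phase, counted from the minimum at the reactant end of the path; how far a bond has come means the share made of its change in Wiberg bond order between the path's two ends.

The barrier comes to 12.7 kcal/mol, the reaction energy to -44.3 kcal/mol.

The saddle point has H8-C3 at 1.95 Å (bond order 0.10) and B8-H8 at 1.26 Å (bond order 0.80).

13%: so far, on the mean, the two forming and breaking bonds have come at the saddle point; over 85 steps of the class, computed alike, the median is 10%, and the middle eight tenths run from 4% to 14%: this step lies at the upper edge of that span, within a point of its end.

These steps split at their median reaction energy, -37.5 kcal/mol: the more downhill half has its saddle points at a median of 12%, the other half at 10%: 2 points apart, the more downhill half the further along, but step by step the tie is weak (a correlation of -0.16 between reaction energy and progress; short of -0.50): in this class the two halves do not part clearly; this step is of the more downhill half.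

Beside two other classes computed alike, from the most downhill on, each with its median reaction energy and the median of how far the bonds have come at its saddle points: this step's own class, 85 steps: -37.5 kcal/mol, 10%; 616 steps of the kind a hetero-Diels-Alder reaction of a diene with a heterodienophile: -15.4 kcal/mol, 43%; 52 steps of the kind a 1,3-borotropic shift of an allylboron compound: +5.4 kcal/mol, 54%.

In this step's class the bonds have come within 6 points of the class's median in eight of ten or more of the steps: so much to allow for on a next step of the class.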